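The reactant `C[C@H:6]1[C@H]2C[O:4][C@H:3]21` is a bicycle in which a three-membered carbon ring shares an edge with a four-membered ring that holds the oxygen O4. C6 is the cyclopropane carbon outside the shared edge, and it carries a methyl group and one hydrogen. C3 sits on the shared edge. It is bonded to O4, to C6, to the other carbon of the shared edge, and to the hydrogen H3.

The product `C[CH2:6][C@H]1C[O+:4]=[C-:3]1` keeps the four-membered ring and has no three-membered ring. C6 is now the methylene carbon of an ethyl group that hangs on the former bridgehead carbon. C3 has neither a hydrogen nor a bond to C6, and it is drawn with a formal negative charge next to a formally positive O4.

Comparing the two drawings gives the list of changes. C6-C3 breaks, which opens the cyclopropane. C3-H3 breaks and C6-H3 forms, so the hydrogen passes from one end of the opening bond to the other. The drawing also turns the single bond O4-C3 into a double bond. The reacting atoms C3, C6 and H3 form a ring of three atoms at the transition state.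

What remains open? Where on the path does the transition state lie, how high is it, and where do the three atoms stand when the top is reached? Does the path run through one stage or through several?

Some conventions come before any figure. For the energies, the level is B3LYP-D3(BJ)/def2-SVP in the gas phase and the energies are given in electronic energy, unless something else is named; a barrier is counted from the minimum at the reactant end of the path. For the bonds, bond orders are Wiberg bond orders in the IAO basis.

The place to start looking is the reactant end of the path, with attention on the cyclopropane edge between C6 and C3 and on the position of H3 relative to its two carbons. The calculation gives a point there: 6% into the stretch of the path in which the bonds change, the electronic energy at B3LYP-D3(BJ)/def2-SVP in the gas phase stands at 28.1 kcal/mol above the minimum at the reactant end of the path; C6-H3 is 2.19 Å long (bond order 0.01), C3-H3 is 1.09 Å long (0.93), C6-C3 is 1.83 Å long (0.79).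

Next to watch is the triangle itself, with the two distances from H3 to its carbon neighbours and the carbon-carbon edge beneath them. How are these three contacts set where the energy peaks? According to the calculation, 43% into that stretch the energy stands at 54.4 kcal/mol; C6-H3 is 1.36 Å long (bond order 0.41), C3-H3 is 1.32 Å long (0.51), C6-C3 is 1.95 Å long (0.49).

Where does the transition state lie in the stretch? The calculation places it plainly: the transition state lies at 43% of the stretch of the path in which the bonds change. As a verdict on its position, judged by how far the bond changes have come, the transition state is central.

Where does each bond reach its midpoint? For the ring bond, C6-C3 is half changed at 43% of the stretch of the path in which the bonds change. For the two bonds to hydrogen, C3-H3 is half changed at 45% of that stretch, and C6-H3 is half changed at 46% of that stretch.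

How many stages does the path have? In the calculation, the path has a single stage.

How high is the climb? The path's own level gives a 54.4 kcal/mol barrier in electronic energy above the minimum at the reactant end of the path at B3LYP-D3(BJ)/def2-SVP in the gas phase. A single-point energy on the same geometries gives a 53.7 kcal/mol barrier in electronic energy above the minimum at the reactant end of the path at ωB97M-V/def2-TZVP//B3LYP-D3(BJ)/def2-SVP in the gas phase.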